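`COC(=O)O[C:6](=[CH2:4])[CH2:2][O:3][C:5]#[N:1]>>COC(=O)O[C:6]([CH2:4][N:1]=[C:5]=[O:3])=[CH2:2]`

`C[Si](C)(C)O[C:6](=[CH2:4])[CH2:2][O:3][C:5]#[N:1]>>C[Si](C)(C)O[C:6]([CH2:4][N:1]=[C:5]=[O:3])=[CH2:2]`

Each of the two reactions drawn here, read from left to right, is a [3,3]-sigmatropic rearrangement of an allylic cyanate or thiocyanate to an isocyanate or isothiocyanate.

Same in the methoxycarbonyloxy member and the trimethylsiloxy member: a three-carbon chain, C2, C6 and C4, with a cyanate group on C2. C2 is a methylene carbon bonded to O3, O3 is bonded to C5, and C5 is triple-bonded to N1. C4 is the methylene end of the double bond to C6. In both reactions N1-C4 forms and O3-C2 breaks. C5-O3 rises to a double bond, C2-C6 rises to a double bond and C6-C4 drops to a single bond. N1-C5, triple in the reactant, is double in the product. At the transition state the reacting atoms form a ring of six atoms. The one change is the group on C6: the methoxycarbonyloxy group in the methoxycarbonyloxy member, the trimethylsiloxy group in the trimethylsiloxy member. Each is attached to C6 through an oxygen atom. C6 is in neither N1-C4 nor O3-C2: the group sits on the middle chain carbon, next to C2 and C4, the two carbons that lose and gain a bond. Each product is an isocyanate: C4 carries N1, C5 stands between N1 and O3, and the group stays on C6, now double-bonded to C2.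

At 1.0 kcal/mol or less a gap counts as too close to call; the barriers are given in electronic energy, all of them at B3LYP-D3(BJ)/def2-SVP; both members' barriers are counted from the reactant at its lowest located minimum; no structure is optimised anew in the solvent model: the geometries are the gas-phase ones.

In the gas phase one finds a barrier of 18.9 kcal/mol for the methoxycarbonyloxy member and of 17.8 kcal/mol for the trimethylsiloxy member: the two lie 1.1 kcal/mol apart, and the trimethylsiloxy member has the lower barrier.

In a conductor-like polarizable continuum model of toluene the barrier is 17.5 kcal/mol for the methoxycarbonyloxy member and 17.0 kcal/mol for the trimethylsiloxy member; with 0.5 kcal/mol between the two, the barriers are too close to call.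

Going from the gas phase to the conductor-like model of toluene, the barrier of the methoxycarbonyloxy member moves by -1.4 kcal/mol, that of the trimethylsiloxy member by -0.8 kcal/mol; with its sign, as the trimethylsiloxy member's barrier less the methoxycarbonyloxy member's, the gap reads -1.1 kcal/mol and then -0.5 kcal/mol: a move of 0.6 kcal/mol.

With 206 pairs of 148 reactions of this class counted, the sizes of the moves have these medians: 0.6 kcal/mol for a barrier, 0.4 kcal/mol for a gap; for eight of ten gaps the move is 1.1 kcal/mol or less; among the 141 pairs with a called gap in the gas phase the order is the same in the conductor-like model of toluene for 137, the other way round for none and too close to call for 4; this pair is among those counted.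

If a further pair of this class is in question, take the gap in the gas phase as the estimate of the gap in the conductor-like model of toluene, usually to within 1.1 kcal/mol; the barriers themselves move somewhat further: 0.6 kcal/mol in the median against 0.4 kcal/mol, less than twice as far; the 1.1 kcal/mol comes from the spread of the gaps' moves and says nothing of the error of the continuum model.

For this pair the gap's move is 0.6 kcal/mol: within the 1.1 kcal/mol that covers eight cases of ten; the trimethylsiloxy member has the lower barrier in the gas phase; in the conductor-like model of toluene the two are too close to call.

How often such an estimate holds was counted on some computed cases of the class; for further cases it may hold less often.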